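You start today with what sits on and next to the reacting atoms, and you read all of it from this reaction: `Cc1ccc([C:8]2=[CH:6][CH2:1]C[CH2:3]2)cc1>>Cc1ccc([C:8]2=[CH:3]C[CH:1]=[CH:6]2)cc1.[H][H]`. The step drawn here, read from left to right, is a loss of dihydrogen from a five-membered ring (a 1,4-elimination across the ring).

What is the reactant? It is `Cc1ccc([C:8]2=[CH:6][CH2:1]C[CH2:3]2)cc1`, a cyclopentene with a para-methylphenyl group on one of its alkene carbons. That group stands on C8, and C8 is double-bonded to C6. What does C6 bear? One hydrogen, and a single bond on to C1. C1 is a methylene carbon of the ring, and H1 is one of its two hydrogens. And C3? It is the other ring neighbour of C8, also a methylene carbon, and H3 is one of its two hydrogens. So each of the two departing hydrogens stands on a methylene carbon next to an alkene carbon: H1 beside C6, which bears hydrogen, and H3 beside C8, which bears the para-methylphenyl group. One more ring atom, an unlabelled methylene carbon, links C1 to C3.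

Which bonds change? C1-H1 breaks, C3-H3 breaks, and H1-H3 forms, which gives the hydrogen molecule `[H][H]`. Inside the ring, C1-C6 rises to a double bond, C8-C3 rises to a double bond, and C6-C8 drops to a single bond.

What do you hold at the end beside the hydrogen molecule? You hold `Cc1ccc([C:8]2=[CH:3]C[CH:1]=[CH:6]2)cc1`, a cyclopentadiene. C1 and C3 now bear one hydrogen each, and the unlabelled methylene carbon is the one saturated atom of the ring.

On geometries from B3LYP-D3(BJ)/def2-SVP throughout: electronic energies in the gas phase, with barriers from the reactant at its lowest located minimum. This step's barrier reads 63.2 kcal/mol at B3LYP/def2-SVP and 61.1 kcal/mol at B3LYP-D3(BJ)/def2-SVP, a move by -2.1 kcal/mol. Its class, 149 steps computed alike, has a median of -1.5 kcal/mol for that change, with eight of ten from -2.1 kcal/mol to -0.9 kcal/mol: this step lies at the lower edge of that span. What to allow for on a next step of this class computed alike: 0.6 kcal/mol around the barrier at B3LYP/def2-SVP with the class's median added, as in eight of ten or more of these steps. Held against this step: the sum, 61.7 kcal/mol, lies 0.6 kcal/mol from the barrier at B3LYP-D3(BJ)/def2-SVP, 61.1 kcal/mol: inside the allowance.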